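Which groups stand on the reacting atoms? In `COc1ccc([C:5]#[N+:2][S-:7])cc1` a methoxyphenyl ring is attached to C5, with the methoxy group opposite the point of attachment. C5 is triple-bonded to N2, which carries a formal positive charge. N2 is bonded to S7, which carries a formal negative charge and ends the chain. Neither N2 nor S7 bears any further group. In `C[C:1]#[C:9]Br` C1 and C9 share a triple bond, with a methyl group on C1 and a bromine atom on C9.

What do the two reactants make? The reaction as drawn is `COc1ccc([C:5]#[N+:2][S-:7])cc1.C[C:1]#[C:9]Br>>COc1ccc(-[c:5]2[n:2][s:7][c:9](Br)[c:1]2C)cc1`. Its product is `COc1ccc(-[c:5]2[n:2][s:7][c:9](Br)[c:1]2C)cc1`, a five-membered ring whose atoms run C5, N2, S7, C9, C1 and back to C5. Three of these ring atoms come from the chain and two from the other reactant.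

Which carbon of the triple bond joins which end of the chain? C5 joins C1, and S7 joins C9. In the product the methyl-bearing C1 therefore stands next to C5 with its methoxyphenyl ring, and the bromine-bearing C9 stands next to S7.

Which bonds change? Two new bonds form in the same step, C5-C1 and S7-C9. C5-N2 and C1-C9 are triple bonds on the left of the arrow and ring bonds on the right. No atom leaves: the bromine remains on C9, the methyl group on C1 and the methoxyphenyl ring on C5. The formal charges on N2 and S7 are absent from the product, which is drawn neutral at every atom.

Energies are electronic, at B3LYP-D3(BJ)/def2-SVP; the barrier is counted from the complex of the two partners; each number in a solvent rests on single points at the gas-phase geometries and is set against the gas phase; 0.5 kcal/mol or less counts as about the same. The calculation gives this step a barrier of 18.0 kcal/mol in the gas phase. The conductor-like model raises the barrier by 1.3 kcal/mol in acetonitrile and raises it by 0.7 kcal/mol in toluene. SMD raises the barrier by 1.3 kcal/mol in acetonitrile and raises it by 0.7 kcal/mol in toluene. Which of the two continuum models is used, the conductor-like one or SMD, moves the barrier by no more than 0.5 kcal/mol for either solvent.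

The charges are IAO charges. The labelled atoms are, as drawn, C5, N2 and S7 of the chain and C1 and C9 of the triple bond bearing the methyl group and the bromine; at them C5-C1 and S7-C9 form as new bonds, and C5-N2 and C1-C9 pass from triple bonds to ring bonds. At the transition state the labelled atoms bear about as much charge, signs aside, as at the reactant end of the path. Take 100 steps computed alike whose labelled atoms bear about as much charge, signs aside, at the transition state: acetonitrile in the conductor-like model lowers the barrier in 46 of them, leaves it about the same in 36 and raises it in 18; this step is among the 18 with the higher barrier; in SMD acetonitrile raises this step's barrier.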